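`C/[CH:1]=[CH:4]/[CH2:6][N+:2](C)(C)[O-:5]`

Two methyl groups and a formally negative oxygen, O5, sit on the formally positive nitrogen N2 of the amine oxide, and the alkene carbon C1 bears a methyl group: `C/[CH:1]=[CH:4]/[CH2:6][N+:2](C)(C)[O-:5]>>C[C@@H:1]([CH:4]=[CH2:6])[O:5][N:2](C)C`. The step drawn here, read from left to right, is a [2,3]-Meisenheimer rearrangement of an allylic amine oxide. N2 also bears the methylene carbon C6, which is joined to C4, and the double bond between C1 and C4 is drawn trans. C1-O5 forms as a new bond between the oxygen and the methyl-bearing alkene carbon, and C6-N2 breaks. C1-C4 drops to a single bond, and C4-C6 rises to a double bond. In the product, C1 is a stereocentre bearing O5, a methyl group, a hydrogen and a vinyl group made up of C4 and C6, while N2 and O5 carry no formal charge. Counted from the reactant at its lowest located minimum: electronic energies, gas phase, geometries from B3LYP-D3(BJ)/def2-SVP throughout. Between B3LYP-D3(BJ)/def2-SVP and B3LYP-D3(BJ)/def2-TZVP this step's barrier moves by +3.3 kcal/mol: from 10.3 kcal/mol to 13.6 kcal/mol. Eight of ten of the 33 steps of its class computed alike show a move between +1.1 kcal/mol and +3.2 kcal/mol, with a median of +2.4 kcal/mol: this step lies over the upper end of that span. An estimate for a next step of the class computed alike: its barrier at B3LYP-D3(BJ)/def2-SVP and the class's median on top, 1.3 kcal/mol either way, for the barrier at B3LYP-D3(BJ)/def2-TZVP; eight of ten or more of the counted steps bear that out. If nothing is added, this step's barrier at B3LYP-D3(BJ)/def2-SVP is 3.3 kcal/mol off the one at B3LYP-D3(BJ)/def2-TZVP; the class's median added gives a sum of 12.7 kcal/mol, 0.9 kcal/mol away: within the allowance; that allowance is the span's longer side from the median: a step can lie beyond the end nearer the median and within the allowance. The 33 steps counted include this step. This step's barrier is better taken from ωB97M-V/def2-TZVP, which on the same geometries gives 21.0 kcal/mol.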